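Let us start with what the forecaster could see: the structures, the bonds that change, the level and the medium. What it could not see was any number from the calculation. You get the structures too, so look at the reaction as drawn: `C/[N+:7]([CH2-:3])=[CH:4]\[C:9](C)=O.FC(F)(F)OC[C:6]#[CH:5]>>C[N:7]1[CH2:3][C:6](COC(F)(F)F)=[CH:5][C@@H:4]1[C:9](C)=O`. As drawn, from left to right, this step is a 1,3-dipolar cycloaddition of an azomethine ylide to an alkyne. Partner A is `[CH2-:3]/[N+:7](C)=[CH:4]/[C:9](C)=O`, which bears C3, C4, N7 and C9, and partner B is `[CH:5]#[C:6]COC(F)(F)F`, which bears C5 and C6.

Read the drawing with me. In partner A, C3 is a methylene end, C4 carries the acetyl group through C9, and N7 with its methyl group stands between them. In partner B, C5 is the end of the triple bond and C6 carries the trifluoromethoxymethyl group. Two bonds form, C4-C5 and C3-C6. The product on the right holds a five-membered ring with one nitrogen in it.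

What can you make of this from the structures alone? The forecaster reasoned that partner A would be the nucleophile of the pair. It thought the acetyl group would drain density from C4 and leave the charge concentrated on C3, which is probably mistaken, since that group stabilises the negative charge on C4 and on its own oxygen, as in an enolate. The forecaster judged that the substituent on C6 would activate the alkyne only weakly, so the frontier gap should be moderate. It argued that the acetyl group would make partner A costlier to disturb. From these points the forecaster inferred a figure for the barrier.

What about the shape of the saddle point? The forecaster took C3 for the stronger nucleophile, probably wrongly, since in such an ylide that is usually the acyl-bearing carbon, and so it reasoned that C3 would reach toward C6 and that C4 would trail with C5. It expected C3-C6 to be the shorter of the two forming bonds. The forecaster argued that a strongly exothermic step should have an early transition state.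

Now turn to the calculation, and begin with the climb. Unless the sentence names something else, read every energy as electronic energy at ωB97M-V/def2-TZVP on geometries from B3LYP-D3(BJ)/def2-SVP in the gas phase and every barrier as measured from the separated molecules. One pair of methods yields a barrier of 2.5 kcal/mol above the separated molecules, in electronic energy at ωB97X-D/6-311+G(d,p)//B3LYP-D3(BJ)/def2-SVP in the gas phase. The main treatment yields a barrier of 2.5 kcal/mol above the separated molecules, in electronic energy at ωB97M-V/def2-TZVP//B3LYP-D3(BJ)/def2-SVP in the gas phase. The blind forecast of 14.0 kcal/mol for the barrier in electronic energy above the separated molecules at ωB97M-V/def2-TZVP//B3LYP-D3(BJ)/def2-SVP in the gas phase turned out 11.5 kcal/mol too high. Between the two ends of the step lies a reaction energy that comes to -78.6 kcal/mol between the separate, relaxed molecules of the two sides, in electronic energy at ωB97M-V/def2-TZVP//B3LYP-D3(BJ)/def2-SVP in the gas phase.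

What do the partners pay to reach the saddle point? The electronic distortion energy of partner A at B3LYP-D3(BJ)/def2-SVP in the gas phase, 6.8 kcal/mol, and that of partner B, 7.7 kcal/mol, are about the same. Set against that stands an electronic interaction energy of -14.8 kcal/mol between the two distorted partners at the transition state at B3LYP-D3(BJ)/def2-SVP in the gas phase. And the orbitals? The gap from the HOMO of partner B to the LUMO of partner A at B3LYP-D3(BJ)/def2-SVP, 6.5 eV, is larger than the gap from the HOMO of partner A to the LUMO of partner B at B3LYP-D3(BJ)/def2-SVP, 5.2 eV.

Next, the saddle point itself, which has a single imaginary frequency of 298i cm-1. How long are the forming bonds there? The optimised structure has C4-C5 at 2.43 Å at the transition state. The forecast of 2.45 Å for C4-C5 turned out 0.02 Å too long, which counts as a hit. Turn to the other new bond, where you find C3-C6 at 2.39 Å. The forecast of 2.25 Å for C3-C6 turned out 0.14 Å too short, which counts as a hit. Side by side, C4-C5 at the transition state, 2.43 Å, is longer than C3-C6, 2.39 Å. Compare C4-C5 at 1.51 Å at the product end of the path and C3-C6 at 1.51 Å.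

Lengths are one measure, and bond orders are another. The charges are IAO charges and the bond orders are of Wiberg's kind, in the IAO basis, at B3LYP-D3(BJ)/def2-SVP. The bond order of C4-C5 at the transition state, 0.23, and that of C3-C6, 0.23, are about the same. Among the older bonds, the calculation shows a bond order of 2.58 for C5-C6 at the transition state, a bond order of 1.14 for C4-C9 and a bond order of 1.40 for C3-N7. How far have the new bonds come? The two forming bonds have made 23% of their change in bond order on average, and at the transition state, C3-C6 and C4-C5 are about equally far along. Of the stretching of the two forming bonds in the imaginary mode, C3-C6 makes up 62%. The path has a single stage.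

Where, then, does the saddle point lie on that path? The blind forecast that the transition state would be early holds: the saddle point is early.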